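Which bonds have to be made and broken in `C[C:8](=O)[O:4]/[CH:5]=[N:6]/C(F)F>>C[C:8](=O)[N:6](C(F)F)[CH:5]=[O:4]`? The step drawn here, read from left to right, is a Mumm rearrangement. N6-C8 forms and O4-C8 breaks, and the acetyl carbon C8 passes from O4 to N6. C8 bears a methyl group and a carbonyl oxygen. In the reactant, O4 links this acetyl group to C5, a carbon with one hydrogen, and C5 is double-bonded to N6, which carries a difluoromethyl group. On the way to the product, C5-O4 rises to a double bond and C5-N6 drops to a single bond. C5 is then a formyl carbon with O4 as its carbonyl oxygen. The product is an imide: N6 bears three carbon groups, namely the acetyl, the formyl and the difluoromethyl. All barriers rest on electronic energies from B3LYP-D3(BJ)/def2-SVP; a barrier is counted from the reactant at its lowest located minimum; the geometries are those optimised in the gas phase, and a solvent model enters by single-point energies on them. From a conductor-like polarizable continuum model of acetonitrile to the SMD (solvation model based on density) continuum model of acetonitrile this step's barrier goes from 24.1 kcal/mol to 23.3 kcal/mol; the shift with the change of model is -0.8 kcal/mol. Taking the 155 counted steps of the class together, the median of the shifts is -0.5 kcal/mol, and -0.8 kcal/mol to -0.3 kcal/mol is the span of eight in ten; this step belongs to those counted and lies at the lower edge of that span. When a further step of the class is taken up, take 0.5 kcal/mol off the value in the conductor-like model of acetonitrile, and the result estimates that step's barrier in the SMD model of acetonitrile; the margin that goes with the estimate is 0.3 kcal/mol (so far does the span reach from its median); what the margin covers is the shift's spread among the counted steps, not a model's error; at 0.3 kcal/mol the margin is over half of the median's 0.5 kcal/mol: the rule says which way the barrier shifts rather than how far. This step's barrier by the rule is 24.1 kcal/mol less 0.5 kcal/mol, which is 23.6 kcal/mol; computed in the SMD model of acetonitrile, the barrier is 23.3 kcal/mol; the two lie 0.3 kcal/mol apart, inside the margin; without the 0.5 kcal/mol of the rule the gap is 0.8 kcal/mol.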